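The ring of atoms in which the bonds change has six members at the transition state, and they carry their labels in the reaction `O=C[C:7]([CH:5]=[CH2:4])=[CH2:9].C[C:2](c1ccccc1)=[S:3]>>C[C@:2]1(c2ccccc2)[CH2:4][CH:5]=[C:7](C=O)[CH2:9][S:3]1`. C4, C5, C7 and C9 belong to the diene, while C2 and S3 form the thiocarbonyl group.

The step drawn here, read from left to right, is a hetero-Diels-Alder reaction of a diene with a thiocarbonyl compound.

Which bonds change? Two bonds form, C4-C2 and C9-S3. C2-S3 drops to a single bond, C4-C5 and C7-C9 each drop to a single bond, and C5-C7 rises to a double bond. C7 carries the aldehyde group, and C2 carries the methyl and phenyl groups. The transition state is endo, with phenyl as the reference group.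

How high is the barrier of this one saddle point? Throughout, energies are given in electronic energy at ωB97M-V/def2-TZVP//B3LYP-D3(BJ)/def2-SVP in the gas phase and a barrier is counted from the separated molecules, unless something else is named. The bare count for this saddle point is a 10.3 kcal/mol barrier above the separated molecules, in electronic energy at ωB97M-V/def2-TZVP//B3LYP-D3(BJ)/def2-SVP in the gas phase.

What happens to that figure from one kind of energy to the next? Zero-point energy brings an 11.4 kcal/mol barrier above the separated molecules, in electronic energy with zero-point energy at ωB97M-V/def2-TZVP//B3LYP-D3(BJ)/def2-SVP in the gas phase. Enthalpy places the climb at a 10.8 kcal/mol barrier above the separated molecules, in enthalpy at ωB97M-V/def2-TZVP//B3LYP-D3(BJ)/def2-SVP in the gas phase. Free energy is the next kind, and the saddle point then has a 25.5 kcal/mol barrier above the separated molecules, in free energy (harmonic, 1 atm) at ωB97M-V/def2-TZVP//B3LYP-D3(BJ)/def2-SVP in the gas phase. A different treatment of the low modes brings a 25.9 kcal/mol barrier above the separated molecules, in free energy (low modes after Grimme, 1 atm) at ωB97M-V/def2-TZVP//B3LYP-D3(BJ)/def2-SVP in the gas phase.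

One more choice remains within free energy. The standard state is the reference concentration to which a free energy refers, and for a dissolved species it is a fixed molarity. Changing the standard state brings a 23.6 kcal/mol barrier above the separated molecules, in free energy (harmonic, 1 M) at ωB97M-V/def2-TZVP//B3LYP-D3(BJ)/def2-SVP in the gas phase. With both changes in place the saddle point has a 24.0 kcal/mol barrier above the separated molecules, in free energy (low modes after Grimme, 1 M) at ωB97M-V/def2-TZVP//B3LYP-D3(BJ)/def2-SVP in the gas phase.

From where is the barrier counted? So far the zero has been the separated molecules. The two partners also form a complex, and this minimum at the reactant end of the path offers a second zero. Counted from there, the saddle point has a 17.6 kcal/mol barrier above the complex of the two partners, in electronic energy at ωB97M-V/def2-TZVP//B3LYP-D3(BJ)/def2-SVP in the gas phase. The same zero in free energy brings a 20.3 kcal/mol barrier above the complex of the two partners, in free energy (harmonic, 1 atm) at ωB97M-V/def2-TZVP//B3LYP-D3(BJ)/def2-SVP in the gas phase.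

How far apart do the two zeros lie? Counted from the complex of the two partners the barrier in electronic energy at B3LYP-D3(BJ)/def2-SVP in the gas phase is 9.4 kcal/mol higher than counted from the separated molecules. One caution: in a basis of this size each partner borrows the other's basis functions once the two are close, which lowers the complex and the transition state by a few kcal/mol against the separated molecules (basis-set superposition).

Where does the step lead? The path ends at the ring `C[C@]1(c2ccccc2)CC=C(C=O)CS1`. The step has a reaction energy that comes to -32.8 kcal/mol between the minima at the two ends of the path, in electronic energy at ωB97M-V/def2-TZVP//B3LYP-D3(BJ)/def2-SVP in the gas phase. The path shows a reaction energy that comes to -26.9 kcal/mol between the minima at the two ends of the path, in electronic energy at B3LYP-D3(BJ)/def2-SVP in the gas phase.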